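The question is how high the barrier of the step `C[C@@:2](Oc1ccccc1)([N@@H+:7](CC(=O)N1CCN(c2ccc(Cl)cc2Cl)CC1)Cc1ccncc1)[O-:3].c1ccc[c:1]([nH:6]1)=[O:10]>>c1cc(Cl)cc(Cl)c1N1CCN(C(=O)C[N:7](Cc2ccncc2)[C@:2]([OH:3])(Oc2ccccc2)C)CC1.[c:1]1(cccc[n:6]1)[OH:10]` is, and how long the forming bonds O3-H6 and H7-O10 are at the saddle point.

The forecaster reasoned that the separated charges on nearby atoms of the substrate would be very costly, so that the reactant side would lie high. Neutralising them should release a great deal of energy, even after the price of the tautomer change in the pyridone. The forecaster judged the alkoxide oxygen O3 to be by far the strongest base present. It reasoned that the phenoxy group and the ammonium centre would temper that basicity somewhat. H6 should then be strongly drawn towards O3 in the reactants, over a very short contact. The forecaster concluded that a strongly exergonic step with this preorganisation would have a low barrier. Zero-point loss of the two stretching modes should reduce that barrier further. The two proton transfers should be asynchronous. The forecaster reasoned that the hard pull of the alkoxide would place H6 largely on O3 at the saddle point. The forecaster thought that O10 would gain basicity as the pyridone became more anionic and that it would begin to pull H7 from N7. In the forecaster's view H7-O10 would remain a shortened contact short of a real bond.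

What happens here is a proton relay through 2-pyridone which converts a zwitterionic tetrahedral adduct into the neutral form.

As drawn, C2 of the substrate carries a methyl group, a phenoxy oxygen, O3 and N7. O3 bears the negative formal charge, and N7 bears the positive one along with H7. The pyridone has H6 on its ring nitrogen N6 and O10 on C1. Two bonds form, O3-H6 and H7-O10, and two break, N7-H7 and N6-H6. In the products O3 bears the former H6, N7 is a neutral amine nitrogen, and O10 bears the former H7 on a ring whose nitrogen N6 has lost its hydrogen.

OrbMol v2 (a neural network potential) gave both energies and geometries. The zero is the starting minimum, with gas-phase free energy (low modes after Grimme, 1 atm and 298 K), unless noted; in that minimum the molecules form a single complex.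

For the step as a whole there is a reaction energy that comes to -3.8 kcal/mol between the path's two minima, with the products still together as one complex. The relay itself comes with a barrier of 1.3 kcal/mol; the blind forecast of 2.5 kcal/mol for the barrier came out 1.2 kcal/mol too high. A single starting conformer underlies the barrier.

Now the geometry. In the reactants the two bonds that break show N7-H7 measuring 1.05 Å at the reactant end and an N6-H6 distance of 1.05 Å at the start of the path. In the products the two new bonds show O3-H6 of length 0.99 Å at the path's end and an H7-O10 distance of 0.99 Å at the end of the path. The two bonds that break come next in the saddle-point picture, with N7-H7 at 1.11 Å in the transition structure and an N6-H6 distance of 1.33 Å in the transition state. N6-H6 in the transition state, 1.33 Å, is longer than N7-H7, 1.11 Å.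

GFN2-xTB supplied the bond orders, of Wiberg's kind. Those two bonds have an N7-H7 bond order of 0.67 at the transition state and an N6-H6 bond order of 0.37. The heavy-atom framework around them shows a C2-O3 bond order of 1.16, an N7-C2 bond order of 0.80 and an O10-C1 bond order of 1.38.

The new bond to O3 has an O3-H6 bond order of 0.50. Its geometry shows O3-H6 of length 1.16 Å at the transition state. The guess of 1.15 Å for O3-H6 was 0.01 Å too short.

The new bond to H7 carries an H7-O10 bond order of 0.22. The atoms H7 and O10 lie apart with an H7-O10 distance of 1.45 Å at the saddle point; the forecast of 1.50 Å for H7-O10 ended up 0.05 Å too long. The potential was fitted to ωB97M-V in def2-TZVPD. A correction fitted to DFT on related steps lowered the energy of the saddle point by three tenths of a kcal/mol.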